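`C=[C:1](/[C:4](C)=[NH+:3]\[CH2-:8])[CH3:2]`

How far does the barrier of this step move between two levels of theory, and what should I allow for on a next step of its class?

Let us start from the drawing, where C1 carries the methyl carbon C2 and a terminal methylene group, and its neighbour C4 carries a methyl group of its own: `C=[C:1](/[C:4](C)=[NH+:3]\[CH2-:8])[CH3:2]>>C=[C:1]=[C:4](C)[NH:3][CH2:8][CH3:2]`.

A carbon-carbon bond forms, a carbon-carbon bond breaks, a carbon-carbon single bond becomes a double bond and a carbon-nitrogen double bond becomes a single bond: this step and the other members of its class, steps that start from one molecule, taken from a public data set and computed anew, share this pattern of bonds.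

For the class it counts which bonds change and which of them share an atom, nothing else in the molecule; no member has more than 9 non-hydrogen atoms.

The reactant is an open-chain molecule of seven non-hydrogen atoms with two formal charges: plus on N3, which bears one hydrogen, and minus on C8, a methylene carbon bonded to N3 alone among the heavy atoms. C4 is doubly bonded to N3 and singly bonded to C1, and C1 is doubly bonded to the terminal methylene carbon. C2 is the atom that changes partner: C2-C1 breaks, and C8-C2 forms between the methyl carbon and the negatively charged methylene end. C4-C1, drawn single in the reactant, rises to a double bond. The product is neutral. The new C8-C2 bond gives N3 an ethyl group, N3 keeps one hydrogen and is singly bonded to C4, and C1 now stands between two double bonds, the centre of an allene unit whose C4 end bears the methyl group and the nitrogen.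

Counted from the minimum at the reactant end of the path: electronic energies, gas phase, geometries from B3LYP-D3(BJ)/def2-SVP throughout.

At M06-2X/def2-TZVP this step's barrier is 53.8 kcal/mol, at ωB97M-V/def2-TZVP 51.7 kcal/mol: a move by -2.1 kcal/mol.

Its class, 38 steps computed alike, has a median of -1.1 kcal/mol for that change, with eight of ten from -2.1 kcal/mol to -0.3 kcal/mol: this step lies at the lower edge of that span.

Take the barrier at M06-2X/def2-TZVP of a next step computed alike and add the median of its class; the barrier at ωB97M-V/def2-TZVP should lie within 1.0 kcal/mol of that: the sum lay that near in eight of ten or more of the steps counted.

Left as it stands, this step's 53.8 kcal/mol at M06-2X/def2-TZVP lies 2.1 kcal/mol from its barrier at ωB97M-V/def2-TZVP; the sum with the median, 52.7 kcal/mol, is 1.0 kcal/mol off, within the allowance.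

The 38 steps counted include this step.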